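Which bonds have to be made and broken in `C[c:8]1[n:7][cH:2][cH:4][n:9][n:11]1.CS/[CH:6]=[CH:3]/C>>CS[C@@H:6]1[C@:8]2(C)[N:7]=[CH:2][C@@H:4]([N:9]=[N:11]2)[C@H:3]1C`?

As drawn, from left to right, this step is a Diels-Alder reaction of an azine with an alkene.

Two bonds form, C8-C6 and C4-C3, and no bond breaks outright. The other changes are changes of bond order between atoms that stay joined.

What are the two molecules? The azine `C[c:8]1[n:7][cH:2][cH:4][n:9][n:11]1` is a six-membered ring of three nitrogen atoms and three carbon atoms, running C8, N7, C2, C4, N9, N11 and back to C8. N9 and N11 are neighbours, and N7 stands between C8 and C2. C8 bears a methyl group, while C2 and C4 each bear a hydrogen. The alkene `C/[CH:3]=[CH:6]/SC` has its double bond between C6 and C3. C6 bears a methylthio group and a hydrogen, C3 a methyl group and a hydrogen, and the two groups stand trans across the double bond.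

Which atoms meet? C8 and C4 stand opposite each other in the ring, with two atoms between them on either path. C8 bonds to C6, the carbon with sulfur on it, and C4 bonds to C3, the carbon with the methyl group.

What becomes of the old bonds? C6-C3 drops to a single bond. In the ring, C8-N11, N9-C4, C8-N7 and C2-C4 each drop to a single bond, while N11-N9 and N7-C2 each rise to a double bond.

What is new in the product `CS[C@H:6]1[C@H:3](C)[C@H:4]2[CH:2]=[N:7][C@:8]1(C)[N:11]=[N:9]2`? It is bicyclic: C8 and C4 are bridgeheads joined by three two-atom bridges, N11 and N9, N7 and C2, C6 and C3. C8 keeps its methyl group and C4 its hydrogen, and C6 and C3 keep their groups on the third bridge.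

On geometries from B3LYP-D3(BJ)/def2-SVP throughout: electronic energies in the gas phase, with barriers from the separated molecules.

This step's barrier is 18.9 kcal/mol at B3LYP-D3(BJ)/def2-SVP and 24.5 kcal/mol at ωB97M-V/def2-TZVP: it moves by +5.6 kcal/mol.

Of its class 221 steps are computed alike: for them that move has a median of +4.2 kcal/mol, and eight of ten lie between +3.2 kcal/mol and +6.0 kcal/mol: this step lies inside that span.

For a next step of this class computed alike: add the class's median to the barrier at B3LYP-D3(BJ)/def2-SVP and allow for 1.8 kcal/mol: so near the sum came to the barrier at ωB97M-V/def2-TZVP in eight of ten or more of these steps.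

Tried on this step: 23.1 kcal/mol expected, 24.5 kcal/mol found at ωB97M-V/def2-TZVP: off by 1.4 kcal/mol, inside the allowance.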